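Six atoms make up the ring in which the bonds change at the saddle point, and the drawn reaction names them: `Cl[c:7]1o[cH:1][cH:6][cH:9]1.CS(=O)(=O)[C:8]#[C:4]c1ccccc1>>CS(=O)(=O)[C:8]1=[C:4](c2ccccc2)[C@@:7]2(Cl)O[C@@H:1]1[CH:6]=[CH:9]2`. Four of them are carbons of the chlorofuran, C7, C9, C6 and C1, and two are the alkyne carbons, C4 and C8. C7 carries the chlorine and is joined through the ring oxygen to C1. C4 carries the phenyl group, and C8 carries the methylsulfonyl group. Two bonds form, C7-C4 and C1-C8, and the ring oxygen ends up as a bridge between C7 and C1. C7-C9 and C6-C1 each drop to a single bond, C9-C6 rises to a double bond, and C4-C8 goes from a triple bond to a double bond. The step drawn here, read from left to right, is a Diels-Alder reaction with an alkyne as the dienophile. A second start with the sulfonyl group turned by a quarter turn about its bond to the alkyne carbon fell back into the same saddle point (b3lyp-d3bj with def2-svp), so no second one was found, and only this one turn was tried.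

The saddle point and the minima on both sides were optimised at B3LYP-D3(BJ)/def2-SVP, and every other level here is a single point on those geometries. For the energies, the level is B3LYP-D3(BJ)/def2-SVP in the gas phase, the energies are given in electronic energy and a barrier is counted from the separated molecules, unless something else is named. How high is the barrier to joining these two molecules? How far does that number differ from one level to the next? And how much energy separates the two sides of the drawn step?

Start with the differences. The first comparison changes the basis set alone. Set against B3LYP-D3(BJ)/def2-SVP, B3LYP-D3(BJ)/6-31G(d)//B3LYP-D3(BJ)/def2-SVP moves the barrier, counted from the separated molecules, by 0.9 kcal/mol: the two values count as about the same; both barriers are in electronic energy in the gas phase. The second comparison changes the density functional and the basis set in one move. Set against B3LYP-D3(BJ)/def2-SVP, PBE0-D3(BJ)/def2-TZVP//B3LYP-D3(BJ)/def2-SVP raises the barrier, counted from the separated molecules, by 2.7 kcal/mol; both barriers are in electronic energy in the gas phase.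

Now the barriers themselves, in the same order of levels, beginning with the geometry's own. With the saddle point and the minima on both sides kept as optimised at B3LYP-D3(BJ)/def2-SVP, the barrier in electronic energy above the separated molecules in the gas phase comes to 7.3 kcal/mol at B3LYP-D3(BJ)/def2-SVP, 8.2 kcal/mol at B3LYP-D3(BJ)/6-31G(d) and 10.0 kcal/mol at PBE0-D3(BJ)/def2-TZVP.

The right-hand side of the step is the product `CS(=O)(=O)[C:8]1=[C:4](c2ccccc2)[C@:7]2(Cl)[CH:9]=[CH:6][C@H:1]1O2`, which carries the oxygen bridge and has C9-C6 and C4-C8 as double bonds. Set against the two starting molecules, it comes out with a -24.7 kcal/mol reaction energy in electronic energy between the separate, relaxed molecules of the two sides at B3LYP-D3(BJ)/def2-SVP in the gas phase. Next stands a -25.6 kcal/mol reaction energy in electronic energy between the separate, relaxed molecules of the two sides at B3LYP-D3(BJ)/6-31G(d)//B3LYP-D3(BJ)/def2-SVP in the gas phase. Last in the order stands a -25.1 kcal/mol reaction energy in electronic energy between the separate, relaxed molecules of the two sides at PBE0-D3(BJ)/def2-TZVP//B3LYP-D3(BJ)/def2-SVP in the gas phase.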